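The forecaster thought of a tightly bound ion pair on seeing this reaction: `CCC/C=C/CCCOC(=O)[C@@H](CC)[OH:6].CN(C)c1cc[n+:4]([C:9](C)=O)cc1.CC(C)C(=O)[O-:7]>>CCC/C=C/CCCOC(=O)[C@@H](CC)[O:6][C:9](C)=O.CC(C)C(=O)[OH:7].CN(C)c1cc[n:4]cc1`. The step is an acyl transfer from an acyl pyridinium ion to an alcohol, with a carboxylate taking the proton. The forecaster had the structures, the changing bonds, the method and what was asked, and no number.

What can be read off the drawing alone? In the substrate, O6 carries H6. In the cation, C9 of the acetyl group is bonded to the ring nitrogen N4, and N4 bears the formal positive charge. The isobutyrate bears its negative charge on O7. O6-C9 and H6-O7 form, while C9-N4 and O6-H6 break. The alkenyl chain on the ester takes no part in these changes.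

What would the reactant side look like? The forecaster reasoned that the carboxylate would lie against the charged ring and the acetyl carbon. The forecaster judged that this ion pair would be strongly stabilised.

What, then, would have to be paid for? The forecaster pictured O7 pulling H6 away while O6 gained alkoxide character and attacked C9. The neutral pyridine was thought to be an excellent leaving group. The neighbouring ester group should make O6 less nucleophilic and more acidic. The branching at the carbinol carbon should add a mild cost. Breaking up the ion pair and bending the acetyl group should cost energy too. The strong basicity of the carboxylate should offset that cost.

And the two lengths at the transition state? The forecaster reasoned that C9-N4 would be weak and would lengthen easily. It reasoned that the strong base would make the oxygen attack early and tight.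

What is the barrier, once it is computed? A neural network potential named OrbMol v2 yielded the energies and structures. The potential was built to copy ωB97M-V with def2-TZVPD. Every electronic energy includes a correction from a small network taught on related steps at the potential's target DFT level. Energies are gas-phase electronic energy, counted from the reactant-side minimum; at the reactant end the molecules form one complex. This step has a 10.3 kcal/mol barrier. The blind forecast of 11.0 kcal/mol for the barrier ended up 0.7 kcal/mol too high. Set beside that stands a reaction energy of -15.4 kcal/mol, between the two end minima, with the products together as one complex. One conformer and arrangement of the partners was followed, and a lower one is not ruled out.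

The geometry needs the same scrutiny. GFN2-xTB supplied the bond orders, of Wiberg's kind. Where does H6 sit between its two oxygens? The optimised structures have O6-H6 of length 1.00 Å in the path's first minimum and O6-H6 at 1.17 Å at the transition state. The other oxygen shows an H6-O7 length of 1.24 Å at the saddle and H6-O7 at 0.98 Å at the end of the path. The bond orders of this pair are O6-H6 with a bond order of 0.44 at the transition state and H6-O7 with a bond order of 0.38.

What of the bond to the ring nitrogen? Its strength appears as C9-N4 with a bond order of 0.81. Its lengths are C9-N4 at 1.46 Å at the start of the path and C9-N4 at 1.54 Å at the saddle. The guess of 1.80 Å for C9-N4 lay 0.26 Å too long.

That leaves the new bond to oxygen. Its strength appears as O6-C9 with a bond order of 0.35. Its lengths are O6-C9 at 1.92 Å in the transition state and O6-C9 at 1.37 Å at the path's product end. The blind forecast of 1.70 Å for O6-C9 at the saddle proved 0.22 Å too short. The electronic energies hold no zero-point energy, and a hydrogen moves in this step. The path ends with the pyridine off the carbon, and a shallow adduct in between cannot be ruled out at the reference level.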